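The question is what the step `CCC(C)=[C:7]=[O:1].CO[C:9](C)=[C:6]=O>>CC/C(C)=[C:7]1/[O:1][C:6](=O)[C@:9]1(C)OC` does to its two reactants and how high its barrier is.

On the left-hand reactant, C7 is the central carbon of a ketene: it is doubly bonded to O1 on one side and, on the other, to a carbon that bears an ethyl group and a methyl group. On the right-hand reactant, C6 is the central carbon of a second ketene: it is doubly bonded to an oxygen without a label and to C9, and C9 itself bears a methoxy group and a methyl group. Neither C6 nor C7 carries a substituent of its own, and C9 is the one labelled atom with a methoxy group directly on it.

The product, `CC/C(C)=[C:7]1/[O:1][C:6](=O)[C@:9]1(C)OC`, contains a four-membered ring of three carbons and one oxygen. Going round it, C7 is joined to O1, O1 to C6, C6 to C9 and C9 back to C7. C9-C7 forms, linking the methoxy-bearing carbon to the central carbon of the left-hand reactant. C6-O1 forms, linking the central carbon of the right-hand reactant to the oxygen of the left-hand one. C9-C6 drops to a single bond. C7-O1 drops to a single bond. Outside the ring, C7 keeps its double bond to the carbon with the ethyl and methyl groups, and C6 keeps its double bond to the unlabelled oxygen. C9 ends with four single bonds, to C6, C7, the methoxy oxygen and the methyl carbon, and it is a stereocentre as drawn. Two molecules become one, and every atom of both stays in the product.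

Each number in a solvent rests on single points at the gas-phase geometries, in electronic energy at B3LYP-D3(BJ)/def2-SVP, and is set against the gas phase; the barrier is counted from the complex of the two partners; up to 0.5 kcal/mol counts as about the same. The calculation finds a barrier of 19.5 kcal/mol in the gas phase. In acetonitrile the conductor-like model lowers the barrier by 0.5 kcal/mol and SMD lowers it by 0.6 kcal/mol: the first counts as about the same as in the gas phase. In toluene the conductor-like model lowers the barrier by 0.3 kcal/mol and SMD lowers it by 0.2 kcal/mol: both count as about the same as in the gas phase. Between the two solvents in the conductor-like model the barrier differs by 0.2 kcal/mol, which counts as about the same. The charges are IAO charges. The labelled atoms as drawn are C6 and C7, the central ketene carbons, C9, the carbon with the methoxy group, and O1, the oxygen of the left-hand reactant; at them C9-C7 forms, C6-O1 forms, C9-C6 drops to a single bond and C7-O1 drops to a single bond. Signs aside, the labelled atoms bear 0.17 e more charge at the transition state than at the reactant end of the path. In every 100 steps computed alike whose labelled atoms bear over 0.10 e more charge, signs aside, at the transition state, acetonitrile in the conductor-like model lowers the barrier in 64, raises it in 16 and leaves it about the same in 20: this step belongs to the 20 with about the same barrier; in SMD acetonitrile lowers this step's barrier.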